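`CO/[CH:6]=[CH:1]/[CH2:3][SiH:5](C)C>>CO[C@@H:6]([CH:1]=[CH2:3])[SiH:5](C)C`

`CC(C)C/[CH:6]=[CH:1]/[CH2:3][SiH:5](C)C>>CC(C)C[C@H:6]([CH:1]=[CH2:3])[SiH:5](C)C`

The two reactions drawn here belong to one class: read from left to right, each is a 1,3-silyl shift of an allylsilane.

One group is all that differs between these two substrates: C6 bears a methoxy group in the methoxy member and an isobutyl group in the isobutyl member. The rest of the drawing is shared. Each substrate has a three-carbon allyl chain, C6, C1 and C3, with a double bond between C6 and C1 and a dimethylsilyl group on C3. The silicon of that group is Si5, and it carries two methyl groups and one hydrogen, all of which stay in place. In both reactions the Si5-C6 bond forms and the Si5-C3 bond breaks. The C3-C1 bond rises to a double bond, and the C1-C6 bond drops to a single bond. The varied group stands directly on a reacting atom: C6 is the carbon that gains the bond to silicon. In the methoxy member, the group is attached to C6 through oxygen; in the isobutyl member, through a methylene carbon. Each product has a terminal vinyl group made of C1 and C3, and C6 holds four different substituents: that vinyl group, Si5, one hydrogen and the varied group.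

The numbers compared are electronic energies in the gas phase; each structure is the one optimised at B3LYP-D3(BJ)/def2-SVP, whatever the level of its energy; a barrier means, for both members, the height above the reactant at its lowest located minimum; no lower barrier is named where the two lie within 1.0 kcal/mol. At M06-2X/def2-TZVP the barrier is 54.5 kcal/mol for the methoxy member and 47.7 kcal/mol for the isobutyl member: the isobutyl member has the lower one, by 6.8 kcal/mol. The barriers at ωB97M-V/def2-TZVP are 55.5 kcal/mol for the methoxy member and 48.9 kcal/mol for the isobutyl member, a gap of 6.6 kcal/mol with the isobutyl member as the lower. Going from M06-2X/def2-TZVP to ωB97M-V/def2-TZVP, the barrier of the methoxy member moves by +1.0 kcal/mol, that of the isobutyl member by +1.2 kcal/mol; the gap between the two, counted as the isobutyl member's barrier less the methoxy member's, changes from -6.8 kcal/mol to -6.6 kcal/mol, by 0.2 kcal/mol. Over 245 counted pairs, made of 186 reactions of this class, a single barrier moves by a median of 1.4 kcal/mol, the gap of a pair by a median of 0.2 kcal/mol, signs left aside; eight of ten gaps keep within 0.6 kcal/mol; 153 of the pairs have a gap that is called at M06-2X/def2-TZVP: at ωB97M-V/def2-TZVP the order is kept in 140 of these, turned round in none and too close to call in 13; the count holds this pair too. As for a further pair of this class, the gap at ωB97M-V/def2-TZVP is estimated as the gap at M06-2X/def2-TZVP, plus or minus 0.6 kcal/mol in eight cases of ten; against a gap's 0.2 kcal/mol, a barrier's own median move is 1.4 kcal/mol: twice as much or more; how true either level is lies outside these numbers. The gap of this pair moves by 0.2 kcal/mol, which lies within the 0.6 kcal/mol of eight in ten; the order of the two holds, with the isobutyl member the lower at M06-2X/def2-TZVP as at ωB97M-V/def2-TZVP.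

How often such an estimate holds was counted on some computed cases of the class; for further cases it may hold less often.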